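Groups at the reacting atoms, as drawn in `CC(C)[C:6]#[N+:8][O-:1].C[C:4](F)=[CH2:7]>>CC(C)[C:6]1=[N:8][O:1][CH2:7][C@:4]1(C)F`: an isopropyl group sits on C6, a methyl group and a fluorine sit on C4, and C7 is a bare methylene end. The step drawn here, read from left to right, is a 1,3-dipolar cycloaddition of a nitrile oxide to an alkene. On the left, `CC(C)[C:6]#[N+:8][O-:1]` is the nitrile oxide: C6 is triple-bonded to N8, N8 has a formal positive charge, and O1, bonded to N8, has a formal negative charge. Its partner `[CH2:7]=[C:4](C)F` is the alkene, a fluorinated one, with a double bond C4-C7. On the right, `CC(C)[C:6]1=[N:8][O:1][CH2:7][C@:4]1(C)F` is one molecule with no formal charges and a ring of five atoms, running C6, N8, O1, C7, C4. Two bonds form, C6-C4 and O1-C7: note the pairing, with the oxygen on the methylene end and C6 on the carbon that has the fluorine. C4-C7 drops to a single bond, and C6-N8 is drawn double on the product side. No drawn bond is gone. In the product C4 has four different substituents (methyl, fluorine, C6, C7), and the drawing gives that centre one definite configuration.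

The comparison is of electronic energies in the gas phase; each reaction energy is taken between the separate, relaxed molecules of the two sides; both levels are run on one set of geometries, from B3LYP-D3(BJ)/def2-SVP. From B3LYP-D3(BJ)/def2-SVP to B3LYP-D3(BJ)/def2-TZVP this step's reaction energy goes from -39.3 kcal/mol to -34.8 kcal/mol; the shift is +4.5 kcal/mol. Among the 1,539 steps counted for this class, the same change of level shifts the reaction energy by +4.4 kcal/mol in the median, by +3.3 kcal/mol to +5.6 kcal/mol in eight of ten; this step, one of those counted, lies inside that span. With a further step of this class in hand, its reaction energy at B3LYP-D3(BJ)/def2-SVP plus 4.4 kcal/mol stands for the one at B3LYP-D3(BJ)/def2-TZVP, give or take 1.2 kcal/mol, that span's farthest reach from its median; that margin is on the change of level alone. Applied to this step, the rule turns -39.3 kcal/mol into -34.9 kcal/mol (plus 4.4 kcal/mol); at B3LYP-D3(BJ)/def2-TZVP the calculation gives -34.8 kcal/mol; 0.1 kcal/mol apart, inside the margin. This step's reaction energy is better taken from ωB97M-V/def2-TZVP, which on the same geometries gives -45.4 kcal/mol.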